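`C=C[C:5]#[N+:6][O-:1].CCS(=O)(=O)[C:8]#[N:4]>>C=C[c:5]1[n:6][o:1][c:8](S(=O)(=O)CC)[n:4]1`

`FC(F)(F)[C:5]#[N+:6][O-:1].CCS(=O)(=O)[C:8]#[N:4]>>CCS(=O)(=O)[c:8]1[o:1][n:6][c:5](C(F)(F)F)[n:4]1`

As drawn, from left to right, either reaction is a 1,3-dipolar cycloaddition of a nitrile oxide to a cyano group.

Both reactions share one cyano partner, `CCS(=O)(=O)[C:8]#[N:4]`, in which C8 is triple-bonded to N4 and also carries the sulfur of an ethylsulfonyl group. The other molecule is a nitrile oxide in both reactions, with C5 triple-bonded to N6, a positive formal charge on N6, and O1 on N6 with a negative formal charge. In the vinyl member this molecule is `C=C[C:5]#[N+:6][O-:1]`, and in the trifluoromethyl member it is `[O-:1][N+:6]#[C:5]C(F)(F)F`. In each reaction two bonds form: C5-N4 and O1-C8. As drawn, no bond breaks; C5-N6 and N4-C8, triple in the reactants, stand as ring bonds in the product. The one group that is changed stands directly on C5, an atom of the new bond C5-N4: a vinyl group in the vinyl member, a trifluoromethyl group in the trifluoromethyl member. The ethylsulfonyl group stays on C8. Each product is an oxadiazole, its five-membered ring running C5, N6, O1, C8, N4: `C=Cc1noc(S(=O)(=O)CC)n1` for the vinyl member and `CCS(=O)(=O)c1nc(C(F)(F)F)no1` for the trifluoromethyl member.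

The level and the medium stay the same throughout: B3LYP-D3(BJ)/def2-SVP, in the gas phase; at 1.0 kcal/mol or less a gap counts as too close to call; the two barriers have one kind of zero: the separated molecules; one set of geometries, from B3LYP-D3(BJ)/def2-SVP, serves both kinds of energy, and the harmonic frequencies come from there too; the free energies are for 298.15 K, each molecule taken as an ideal gas at 1 atm; the free energy, unlike the electronic energy, counts that two separate molecules give up free motion to reach one saddle point. In electronic energy one finds a barrier of 3.6 kcal/mol for the vinyl member and of 7.2 kcal/mol for the trifluoromethyl member; between the two lies a gap of 3.6 kcal/mol, the vinyl member being the lower. The barriers in free energy are 17.2 kcal/mol for the vinyl member and 20.6 kcal/mol for the trifluoromethyl member, a gap of 3.4 kcal/mol with the vinyl member as the lower. The change from electronic energy to free energy moves the vinyl member's barrier by +13.6 kcal/mol and the trifluoromethyl member's by +13.4 kcal/mol: the gap (the trifluoromethyl member's barrier less the vinyl member's) goes from +3.6 kcal/mol to +3.4 kcal/mol and so moves by 0.2 kcal/mol. For the 60 pairs counted in this class, which 45 reactions make up, the sizes of the moves have these medians: 12.4 kcal/mol for a barrier, 0.7 kcal/mol for a gap; for eight of ten gaps the move is 1.2 kcal/mol or less; of the 44 pairs whose gap is called in electronic energy, the order is kept in free energy by 36, turned round by none and too close to call for 8; this pair is one of those counted. With a further pair of the class in view, the gap in electronic energy carries over to free energy as it is, within 1.2 kcal/mol in eight cases of ten; the barriers themselves move at least twice as far: 12.4 kcal/mol in the median against 0.7 kcal/mol; the 1.2 kcal/mol comes from the spread of the gaps' moves and holds nothing of the error of the harmonic treatment. With 0.2 kcal/mol, the move of this pair's gap lies within the 1.2 kcal/mol that eight of ten keep; and the order stands: the lower barrier is the vinyl member's in electronic energy and in free energy.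

How often such an estimate holds was counted on some computed cases of the class; for further cases it may hold less often.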